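The forecaster pictured the step as a saturated ethyl carbon wandering from one carbon to another while a proton crosses between two oxygens. The drawn structures show what must happen. In the reactant `C[CH2:4][CH:5](C[C:8](N)=[O:9])[OH:3]` the carbon C4 is bonded to the carbinol carbon C5, which carries the hydroxyl group made of O3 and H3, and a methylene group links C5 to the amide carbon C8 with its oxygen O9. In the product `C[CH2:4][C:8](N)(C[CH:5]=[O:3])[OH:9]` C4 stands on C8, the former H3 stands on O9, and C5 and O3 make up an aldehyde group. Two bonds form, C4-C8 and O9-H3. Two bonds break, C5-C4 and O3-H3.

The forecaster reasoned that a saturated primary alkyl group should migrate poorly, since it could neither carry negative charge nor bridge the two carbons. It reasoned further that the nitrogen of the amide would make C8 a reluctant acceptor. The forecaster judged that the product, with hydroxyl and amino groups on one carbon, should lie above the reactant in energy. From this the forecaster inferred that the transition state would come late on the way to the product. The barrier was expected to exceed what ordinary pericyclic reactions cost. The forecaster pictured H3 close to the midpoint between the two oxygens, and it thought that H3 would stand somewhat closer to O9, with O3-H3 stretched.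

The geometry comes before the energies. At the saddle point the reacting atoms form a ring of six atoms, and the path runs in one stage. For the proton's old bond, the starting value is O3-H3 at 0.98 Å at the reactant end of the path, and the optimised saddle point has O3-H3 at 1.56 Å at the transition state. The forecast of 1.24 Å for O3-H3 was 0.32 Å too short. The proton's new bond appears as O9-H3 at 1.03 Å, to be set beside O9-H3 at 0.97 Å at the product end of the path. On this distance, the blind forecast of 1.19 Å for O9-H3 at the transition state was 0.16 Å too long. The two carbon-carbon contacts of the migrating group are found as C4-C8 at 2.30 Å and C5-C4 at 2.24 Å.

How far has each bond come? A convention is needed for that: bond orders are Wiberg bond orders in the IAO basis and charges are IAO charges, at B3LYP-D3(BJ)/def2-SVP. For the proton transfer, O3-H3 stands at 81% of its change in bond order at the transition state, and O9-H3 stands at 79% of its change in bond order. For the carbon migration, C5-C4 stands at 66% of its change in bond order, while C4-C8 stands at 33% of its change in bond order. Over the whole set, the four forming and breaking bonds have made 65% of their change in bond order on average. Regarding the place of the saddle point on the path, the blind forecast that the transition state would be late holds: the transition state is late.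

The energies remain, and their convention is this: what follows is electronic energy at ωB97M-V/def2-TZVP on geometries from B3LYP-D3(BJ)/def2-SVP in the gas phase wherever nothing else is named, with each barrier counted from the minimum at the reactant end of the path. The two minima are separated by a 21.6 kcal/mol reaction energy in electronic energy between the minima at the two ends of the path at ωB97M-V/def2-TZVP//B3LYP-D3(BJ)/def2-SVP in the gas phase. The climb to the saddle point comes out as a 79.2 kcal/mol barrier in electronic energy above the minimum at the reactant end of the path at ωB97M-V/def2-TZVP//B3LYP-D3(BJ)/def2-SVP in the gas phase. The blind forecast of 62.0 kcal/mol for the barrier in electronic energy above the minimum at the reactant end of the path at ωB97M-V/def2-TZVP//B3LYP-D3(BJ)/def2-SVP in the gas phase was 17.2 kcal/mol too low.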